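`Nc1c[cH:4][n:9][nH]1`

Two bonds carry this step. C4-H4 breaks, and N9-H4 forms. C4 and N9 are neighbours in the five-membered ring of `Nc1c[cH:4][n:9][nH]1`, so H4 moves from a ring carbon to the ring nitrogen beside it.

What does the molecule look like afterwards? In `N[c+]1c[c-:4][nH:9][nH]1` both ring nitrogens bear a hydrogen. C4 is left without one and is drawn with a negative formal charge, while the ring carbon that holds the amino group is drawn with a positive one. The ring itself stays closed, and the amino group is untouched.

What shape does the saddle point have? H4 is passed between two atoms that are already bonded to each other, so at the saddle point the reacting atoms C4, H4 and N9 form a ring of three atoms.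

Where do the geometries come from? The saddle point and the minima on both sides of it were optimised at B3LYP-D3(BJ)/def2-SVP in the gas phase. Every other level takes over these geometries and supplies only a new energy on each of them.

That leaves the questions open. How high is the barrier to this hydrogen shift, how much energy separates the two ends of the path, and how much does the barrier move when the level changes? A convention comes before any energy: unless something else is named, an energy here is an electronic energy at B3LYP-D3(BJ)/def2-SVP in the gas phase, and a barrier is counted from the minimum at the reactant end of the path.

How high is the barrier? According to the calculation, on the geometries optimised at B3LYP-D3(BJ)/def2-SVP, the saddle point's and those of the minima on both sides, the barrier in electronic energy above the minimum at the reactant end of the path in the gas phase comes to 78.1 kcal/mol at B3LYP-D3(BJ)/def2-SVP, 78.1 kcal/mol at B3LYP/def2-SVP, 77.4 kcal/mol at M06-2X/def2-TZVP and 76.1 kcal/mol at ωB97M-V/def2-TZVP.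

What separates the two minima? At the geometry's own level the calculation gives a 46.8 kcal/mol reaction energy in electronic energy between the minima at the two ends of the path at B3LYP-D3(BJ)/def2-SVP in the gas phase. Next comes a 46.9 kcal/mol reaction energy in electronic energy between the minima at the two ends of the path at B3LYP/def2-SVP//B3LYP-D3(BJ)/def2-SVP in the gas phase. The third value is a 46.5 kcal/mol reaction energy in electronic energy between the minima at the two ends of the path at M06-2X/def2-TZVP//B3LYP-D3(BJ)/def2-SVP in the gas phase. The fourth is a 45.0 kcal/mol reaction energy in electronic energy between the minima at the two ends of the path at ωB97M-V/def2-TZVP//B3LYP-D3(BJ)/def2-SVP in the gas phase.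

How does the barrier shift against the geometry's own level? The levels are taken in the same order as above. For the first of them, going from B3LYP-D3(BJ)/def2-SVP to B3LYP/def2-SVP//B3LYP-D3(BJ)/def2-SVP, in electronic energy in the gas phase, moves the barrier, counted from the minimum at the reactant end of the path, by 0.0 kcal/mol, which counts as about the same.

And for the next level? Here going from B3LYP-D3(BJ)/def2-SVP to M06-2X/def2-TZVP//B3LYP-D3(BJ)/def2-SVP, in electronic energy in the gas phase, moves the barrier, counted from the minimum at the reactant end of the path, by 0.7 kcal/mol, which counts as about the same.

What of the remaining level? In this case, going from B3LYP-D3(BJ)/def2-SVP to ωB97M-V/def2-TZVP//B3LYP-D3(BJ)/def2-SVP, in electronic energy in the gas phase, lowers the barrier, counted from the minimum at the reactant end of the path, by 1.9 kcal/mol.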